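`COc1cccc([C:8]2=[CH:6][C:3](=O)[C@H:4]2OC)c1`

Let us start with what is drawn on the board. We have a four-membered ring with a carbonyl group in it. The carbonyl carbon is C3, and beside it sits C4, which carries a methoxy group and one hydrogen. The other ring neighbour of C3 is C6, which bears one hydrogen and is double-bonded to C8. C8 carries the aryl ring with its own methoxy group in the meta position, and C4 closes the ring onto C8.

The step we want to talk about is `COc1cccc([C:8]2=[CH:6][C:3](=O)[C@H:4]2OC)c1>>COc1cccc(/[C:8]([CH:6]=[C:3]=O)=[CH:4]/OC)c1`. As drawn, from left to right, this step is an electrocyclic ring opening of a cyclobutenone to a vinylketene. As drawn, C3-C4 breaks. C3-C6 rises to a double bond, C8-C4 rises to a double bond, and C6-C8 drops to a single bond.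

How high is the saddle point between these two structures? From which zero do we count its height, and how far does the number move with the level of theory and the medium? Where does the step end?

We fix a convention before any energy goes on the board: barriers are counted from the reactant at its lowest located minimum; unless something else is named they are given in electronic energy, in the gas phase, at ωB97M-V/def2-TZVP//B3LYP-D3(BJ)/def2-SVP. On that footing, the calculation gives a barrier in electronic energy above the reactant at its lowest located minimum at ωB97M-V/def2-TZVP//B3LYP-D3(BJ)/def2-SVP in the gas phase that comes to 37.7 kcal/mol.

Now the zero. The path itself begins in a minimum at its reactant end, and that is a starting point of its own. Counting from there, we write down a barrier in electronic energy above the minimum at the reactant end of the path at ωB97M-V/def2-TZVP//B3LYP-D3(BJ)/def2-SVP in the gas phase that comes to 37.4 kcal/mol.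

Next we keep the geometries and change the level of theory. On the geometries optimised at B3LYP-D3(BJ)/def2-SVP, the saddle point's and those of the minima on both sides, the barrier in electronic energy above the reactant at its lowest located minimum in the gas phase comes to 33.7 kcal/mol at B3LYP-D3(BJ)/def2-SVP, 32.4 kcal/mol at B3LYP-D3(BJ)/def2-TZVP, 36.3 kcal/mol at M06-2X/6-311+G(d,p), 36.3 kcal/mol at M06-2X/def2-TZVP and 37.7 kcal/mol at ωB97M-V/def2-TZVP.

Each of these can also be held against the level that produced the geometries. We begin with the same functional. Going from B3LYP-D3(BJ)/def2-SVP to B3LYP-D3(BJ)/def2-TZVP//B3LYP-D3(BJ)/def2-SVP, in electronic energy in the gas phase, lowers the barrier, counted from the reactant at its lowest located minimum, by 1.3 kcal/mol. Then we turn to the other functional, where going from B3LYP-D3(BJ)/def2-SVP to M06-2X/6-311+G(d,p)//B3LYP-D3(BJ)/def2-SVP, in electronic energy in the gas phase, raises the barrier, counted from the reactant at its lowest located minimum, by 2.7 kcal/mol. With that functional and the other basis set, going from B3LYP-D3(BJ)/def2-SVP to M06-2X/def2-TZVP//B3LYP-D3(BJ)/def2-SVP, in electronic energy in the gas phase, raises the barrier, counted from the reactant at its lowest located minimum, by 2.6 kcal/mol.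

Last comes the medium. Going from the gas phase to a conductor-like polarizable continuum model of acetonitrile at B3LYP-D3(BJ)/def2-SVP, in electronic energy, moves the barrier, counted from the reactant at its lowest located minimum, by 0.4 kcal/mol, which counts as about the same. For the second model, going from the gas phase to the SMD (solvation model based on density) continuum model of acetonitrile at B3LYP-D3(BJ)/def2-SVP, in electronic energy, moves the barrier, counted from the reactant at its lowest located minimum, by 0.7 kcal/mol, which counts as about the same. We do the same once more. Going from the gas phase to a conductor-like polarizable continuum model of toluene at B3LYP-D3(BJ)/def2-SVP, in electronic energy, moves the barrier, counted from the reactant at its lowest located minimum, by 0.3 kcal/mol, which counts as about the same. Its second model completes the column: going from the gas phase to the SMD (solvation model based on density) continuum model of toluene at B3LYP-D3(BJ)/def2-SVP, in electronic energy, moves the barrier, counted from the reactant at its lowest located minimum, by 0.7 kcal/mol, which counts as about the same.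

Where does the step lead? The step carries a reaction energy of 2.3 kcal/mol in electronic energy between the minima at the two ends of the path at B3LYP-D3(BJ)/def2-SVP in the gas phase. The step also shows a reaction energy of 4.0 kcal/mol in electronic energy between the minima at the two ends of the path at ωB97M-V/def2-TZVP//B3LYP-D3(BJ)/def2-SVP in the gas phase.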